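What sits at the reacting atoms, straight from the drawing: `CC(=O)c1cc[n:8]cc1.FC(F)(F)[C:9](=[O:7])[O:4][OH:5]>>CC(=O)c1cc[n+:8]([O-:5])cc1.FC(F)(F)[C:9]([OH:7])=[O:4]`. As drawn, from left to right, this step is an oxidation of a pyridine at nitrogen to its N-oxide by a peracid. N8 is the ring nitrogen of the left-hand molecule, a six-membered ring of five carbons and one nitrogen. Its two neighbours are ring carbons that carry hydrogen, and N8 itself has no substituent and no formal charge. The acetyl group sits on the ring carbon opposite N8, with two ring carbons between them on either side. The other molecule is the peracid. C9 carries a trifluoromethyl group, a double bond to O7 and a single bond to O4. O4 is tied to O5, and O5 bears H5, so the oxygen that meets N8 is the terminal one, with O4 between it and C9. Two bonds form and two break: N8-O5 and H5-O7 form, O5-O4 and O5-H5 break. H5 passes from O5 to O7, which belong to the same molecule. At C9, O4-C9 rises to a double bond and C9-O7 drops to a single bond. New on the ring side is the N8-O5 bond: N8 bears a formal positive charge and O5 a formal negative charge. On the other side C9 is now the carbon of a carboxylic acid, with O4 as its carbonyl oxygen and the former H5 on O7. Counted from the separated molecules: electronic energies, gas phase, geometries from B3LYP-D3(BJ)/def2-SVP throughout. At M06-2X/def2-TZVP this step's barrier is 19.1 kcal/mol, at ωB97M-V/def2-TZVP 15.3 kcal/mol: a move by -3.8 kcal/mol. In its class 58 steps are computed alike, median move -3.8 kcal/mol; eight of ten are found in the span from -4.0 kcal/mol to -3.6 kcal/mol: this step lies inside that span. On a next step computed alike the M06-2X/def2-TZVP barrier and the class's median together estimate the barrier that ωB97M-V/def2-TZVP would give, allowance 0.2 kcal/mol: eight of ten or more of the steps counted came within the allowance. With nothing added this step's barriers at M06-2X/def2-TZVP and at ωB97M-V/def2-TZVP lie 3.8 kcal/mol apart; the sum comes to 15.3 kcal/mol with the median, 0.0 kcal/mol away: within the allowance. This step belongs to the 58 steps counted.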